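`CO[CH2:2]/[CH:1]=[CH:6]\[CH:9]=[CH2:3]`

Two sigma bonds change in this step: H2-C2 breaks and H2-C3 forms. The reactant `C=C/C=C\COC`, with labels `CO[CH2:2]/[CH:1]=[CH:6]\[CH:9]=[CH2:3]`, carries H2 on C2, the carbon that also bears the methoxy oxygen. From C2 the chain runs through C1, C6 and C9 to the terminal methylene carbon C3, so H2 travels from one end of a five-carbon chain to the other. The drawn double bonds move along with it. C1-C6 drops to a single bond and C9-C3 drops to a single bond, while C2-C1 rises to a double bond and C6-C9 rises to a double bond. The product `[CH3:3]/[CH:9]=[CH:6]\[CH:1]=[CH:2]\OC` is again a conjugated diene, now with the methoxy oxygen attached directly to the double-bonded carbon C2 and with C3 as a methyl group. No atom enters or leaves the molecule, and reactant and product are isomers.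

How high is the saddle point of this hydrogen shift, and how much does the answer move when the same structures are evaluated with another functional or another basis set? On conventions, the level is B3LYP-D3(BJ)/def2-SVP in the gas phase and the energies are given in electronic energy, unless something else is named; a barrier is counted from the reactant at its lowest located minimum. The stationary points were optimised there, and the calculation gives a barrier of 31.2 kcal/mol in electronic energy above the reactant at its lowest located minimum at B3LYP-D3(BJ)/def2-SVP in the gas phase. For the energy balance of the isomerisation it gives a reaction energy of -9.4 kcal/mol in electronic energy between the separate, relaxed molecules of the two sides at B3LYP-D3(BJ)/def2-SVP in the gas phase.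

The other levels are single points. The functional is exchanged while the basis set is kept, and the calculation then gives a barrier of 29.1 kcal/mol in electronic energy above the reactant at its lowest located minimum at PBE0-D3(BJ)/def2-SVP//B3LYP-D3(BJ)/def2-SVP in the gas phase. As for the shift, going from B3LYP-D3(BJ)/def2-SVP to PBE0-D3(BJ)/def2-SVP//B3LYP-D3(BJ)/def2-SVP, in electronic energy in the gas phase, lowers the barrier, counted from the reactant at its lowest located minimum, by 2.1 kcal/mol. The reaction energy changes as well, the calculation giving a reaction energy of -10.3 kcal/mol in electronic energy between the separate, relaxed molecules of the two sides at PBE0-D3(BJ)/def2-SVP//B3LYP-D3(BJ)/def2-SVP in the gas phase.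

Next the basis set is exchanged under this second functional, which gives a barrier of 30.5 kcal/mol in electronic energy above the reactant at its lowest located minimum at PBE0-D3(BJ)/def2-TZVP//B3LYP-D3(BJ)/def2-SVP in the gas phase. Against the level of the geometry, going from B3LYP-D3(BJ)/def2-SVP to PBE0-D3(BJ)/def2-TZVP//B3LYP-D3(BJ)/def2-SVP, in electronic energy in the gas phase, moves the barrier, counted from the reactant at its lowest located minimum, by 0.7 kcal/mol, which counts as about the same. The isomerisation comes out with a reaction energy of -9.2 kcal/mol in electronic energy between the separate, relaxed molecules of the two sides at PBE0-D3(BJ)/def2-TZVP//B3LYP-D3(BJ)/def2-SVP in the gas phase.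

Two range-separated functionals remain. With the first of them the calculation gives a barrier of 34.9 kcal/mol in electronic energy above the reactant at its lowest located minimum at ωB97X-D/6-311+G(d,p)//B3LYP-D3(BJ)/def2-SVP in the gas phase, and going from B3LYP-D3(BJ)/def2-SVP to ωB97X-D/6-311+G(d,p)//B3LYP-D3(BJ)/def2-SVP, in electronic energy in the gas phase, raises the barrier, counted from the reactant at its lowest located minimum, by 3.7 kcal/mol. Its energy balance is a reaction energy of -7.8 kcal/mol in electronic energy between the separate, relaxed molecules of the two sides at ωB97X-D/6-311+G(d,p)//B3LYP-D3(BJ)/def2-SVP in the gas phase. With the second the calculation gives a barrier of 35.6 kcal/mol in electronic energy above the reactant at its lowest located minimum at ωB97M-V/def2-TZVP//B3LYP-D3(BJ)/def2-SVP in the gas phase, along with a reaction energy of -7.8 kcal/mol in electronic energy between the separate, relaxed molecules of the two sides at ωB97M-V/def2-TZVP//B3LYP-D3(BJ)/def2-SVP in the gas phase. Here going from B3LYP-D3(BJ)/def2-SVP to ωB97M-V/def2-TZVP//B3LYP-D3(BJ)/def2-SVP, in electronic energy in the gas phase, raises the barrier, counted from the reactant at its lowest located minimum, by 4.4 kcal/mol.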